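`O/[C:1]([N:9]=[CH2:7])=[CH:6]/[NH:8][CH3:5]`

Start with what is drawn. The methyl carbon C5 sits on N8, which also carries a hydrogen and is attached to C6. C6 is double-bonded to C1, and C1 carries a hydroxy group and N9. N9 is doubly bonded to the methylene carbon C7. The reaction as drawn is `O/[C:1]([N:9]=[CH2:7])=[CH:6]/[NH:8][CH3:5]>>[H]/[O+]=[C:1]([N:9]([CH2-:7])[CH3:5])/[CH:6]=[N:8]/[H]`. The methyl group moves from one nitrogen to the other: C5-N8 breaks and C5-N9 forms. C7-N9 and C1-C6 drop to single bonds, and N8-C6 and the bond from C1 to the oxygen rise to double bonds. The drawn product carries a negative charge on C7 and a positive charge on the oxygen.

From the structures one would expect C5 to pass through a five-coordinate arrangement with partial bonds to both nitrogens. The forecaster reasoned that a methyl group could offer no lone pair or pi system to help. The forecaster argued that the charge-separated product must lie above the neutral reactant. The forecaster inferred that both burdens would weigh on the barrier. A step that climbs so steeply toward its product should have a late transition state that resembles that product. The forecaster concluded that C5-N8 would be largely broken before C5-N9 had formed much. The forecaster pictured a single passage with no intermediate after the saddle point.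

Now the path itself. Barriers are counted from the minimum at the reactant end of the path; unless something else is named they are given in electronic energy, in the gas phase, at B3LYP-D3(BJ)/def2-SVP. By bond order is meant the Wiberg bond order in the IAO basis, by charge the IAO charge. In the calculation, for C5 and its two nitrogens, at 2% of the stretch of the path in which the bonds change the electronic energy at B3LYP-D3(BJ)/def2-SVP in the gas phase is 31.9 kcal/mol above the minimum at the reactant end of the path, with C5-N9 at 2.40 Å (bond order 0.04), C5-N8 at 1.70 Å (0.93).

Where does the transition state lie? The transition state lies at 51% of the stretch of the path in which the bonds change. The blind forecast that the transition state would be late does not hold: judged by how far the bond changes have come, the transition state is central.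

How high is the saddle point? The climb comes out as a barrier in electronic energy above the minimum at the reactant end of the path at B3LYP-D3(BJ)/def2-SVP in the gas phase that comes to 74.3 kcal/mol. Beside it stands a barrier in electronic energy above the minimum at the reactant end of the path at ωB97M-V/def2-TZVP//B3LYP-D3(BJ)/def2-SVP in the gas phase that comes to 80.4 kcal/mol. The blind forecast of 75.0 kcal/mol for the barrier in electronic energy above the minimum at the reactant end of the path at B3LYP-D3(BJ)/def2-SVP in the gas phase was 0.7 kcal/mol too high, which counts as a hit.

Do C5-N8 and C5-N9 change at one moment or one after the other? C5-N8 reaches half of its change at 42% of the stretch of the path in which the bonds change, and C5-N9 reaches half of its change at 60% of that stretch. At the transition state, C5-N8 is further along than C5-N9. On the sequence of the two bonds, the blind forecast that C5-N8 would change before C5-N9 along the path holds: along the path C5-N8 changes before C5-N9. As for the shape of the path, the forecast that the path would run in one stage holds: along the path the bonds change in one stage.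

Back at C5 on the computed path, at 98% of the stretch of the path in which the bonds change the electronic energy at B3LYP-D3(BJ)/def2-SVP in the gas phase is 42.5 kcal/mol above the minimum at the reactant end of the path, with C5-N9 at 1.70 Å (bond order 0.88), C5-N8 at 2.53 Å (0.03).

The point at 98% of that stretch is not the path's end: its energy stands 20.6 kcal/mol above the minimum at the product end of the path. The calculation gives a 21.9 kcal/mol reaction energy in electronic energy between the minima at the two ends of the path at B3LYP-D3(BJ)/def2-SVP in the gas phase.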